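I read the groups off the drawn reaction, `Clc1ccc([C:9]#[N+:7][S-:3])cc1.c1coc([CH:5]=[CH2:2])n1>>Clc1ccc([C:9]2=[N:7][S:3][CH2:2][C@@H:5]2c2ncco2)cc1`. On the left, C9 carries a chlorophenyl ring and is triply bonded to N7. N7 carries S3, with a formal positive charge on N7 and a formal negative charge on S3. In the partner, C5 carries an oxazole ring and one hydrogen. C2 is a methylene end, double-bonded to C5. On the right, C9 is bonded to C5 and S3 is bonded to C2. So two bonds form: C9-C5 and S3-C2. C5-C2 drops to a single bond, and C9-N7 is drawn double on the right. The ring of the product holds five atoms: C9, N7, S3, C2 and C5.

As drawn, from left to right, this step is a 1,3-dipolar cycloaddition of a nitrile sulfide to an alkene.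

Now I fix the ground. The saddle point and the minima on both sides were optimised at B3LYP-D3(BJ)/def2-SVP. Every other level is a single point on those geometries. How high is the barrier at the level of the geometry? What does each other level give, and by how much does it differ? Energies are given in electronic energy at B3LYP-D3(BJ)/def2-SVP in the gas phase, unless something else is named, and a barrier is counted from the separated molecules. The saddle point carries a barrier of 2.1 kcal/mol in electronic energy above the separated molecules at B3LYP-D3(BJ)/def2-SVP in the gas phase. The step as a whole comes with a reaction energy of -40.8 kcal/mol in electronic energy between the separate, relaxed molecules of the two sides at B3LYP-D3(BJ)/def2-SVP in the gas phase.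

I take one change at a time, and the basis set goes next. The saddle point now carries a barrier of 5.3 kcal/mol in electronic energy above the separated molecules at B3LYP-D3(BJ)/def2-TZVP//B3LYP-D3(BJ)/def2-SVP in the gas phase. The step comes with a reaction energy of -37.2 kcal/mol in electronic energy between the separate, relaxed molecules of the two sides at B3LYP-D3(BJ)/def2-TZVP//B3LYP-D3(BJ)/def2-SVP in the gas phase. In electronic energy in the gas phase, the change from B3LYP-D3(BJ)/def2-SVP to B3LYP-D3(BJ)/def2-TZVP//B3LYP-D3(BJ)/def2-SVP raises the barrier, counted from the separated molecules, by 3.1 kcal/mol.

Now I hold that basis set and change the functional. What does the next name give? The saddle point carries a barrier of 3.4 kcal/mol in electronic energy above the separated molecules at PBE0-D3(BJ)/def2-TZVP//B3LYP-D3(BJ)/def2-SVP in the gas phase. For the whole step I write down a reaction energy of -48.3 kcal/mol in electronic energy between the separate, relaxed molecules of the two sides at PBE0-D3(BJ)/def2-TZVP//B3LYP-D3(BJ)/def2-SVP in the gas phase. In electronic energy in the gas phase, the change from B3LYP-D3(BJ)/def2-SVP to PBE0-D3(BJ)/def2-TZVP//B3LYP-D3(BJ)/def2-SVP raises the barrier, counted from the separated molecules, by 1.3 kcal/mol.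

Same basis set again, with one more functional. Here I note a barrier of 8.5 kcal/mol in electronic energy above the separated molecules at ωB97X-D/def2-TZVP//B3LYP-D3(BJ)/def2-SVP in the gas phase. The step comes with a reaction energy of -46.1 kcal/mol in electronic energy between the separate, relaxed molecules of the two sides at ωB97X-D/def2-TZVP//B3LYP-D3(BJ)/def2-SVP in the gas phase. In electronic energy in the gas phase, the change from B3LYP-D3(BJ)/def2-SVP to ωB97X-D/def2-TZVP//B3LYP-D3(BJ)/def2-SVP raises the barrier, counted from the separated molecules, by 6.4 kcal/mol.

One level remains, and it has a functional and a basis set of its own. The saddle point carries a barrier of 6.9 kcal/mol in electronic energy above the separated molecules at M06-2X/6-311+G(d,p)//B3LYP-D3(BJ)/def2-SVP in the gas phase. The whole step comes with a reaction energy of -45.1 kcal/mol in electronic energy between the separate, relaxed molecules of the two sides at M06-2X/6-311+G(d,p)//B3LYP-D3(BJ)/def2-SVP in the gas phase. In electronic energy in the gas phase, the change from B3LYP-D3(BJ)/def2-SVP to M06-2X/6-311+G(d,p)//B3LYP-D3(BJ)/def2-SVP raises the barrier, counted from the separated molecules, by 4.7 kcal/mol.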